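`c1cc(-c2ccncc2)[n:3][c:7]([N:8]=[N+:1]=[N-:2])c1>>c1cc(-c2ccncc2)[n:3]2[n:2][n:1][n:8][c:7]2c1`

`c1cc(-c2ccoc2)[n:3][c:7]([N:8]=[N+:1]=[N-:2])c1>>c1cc(-c2ccoc2)[n:3]2[n:2][n:1][n:8][c:7]2c1`

The pair shown is made of two reactions of a single class: each time, from left to right as drawn, an azide-tetrazole ring closure.

The 4-pyridyl member and the 3-furyl member are built on the same core: a pyridine ring with ring nitrogen N3, whose neighbouring carbon C7 carries an azide chain, with N8 bonded to C7, then N1, then N2 at the open end. On the left-hand side of each reaction stands this open azide, drawn with a plus charge on N1 and a minus charge on N2. On the right-hand side stands an uncharged molecule with a new ring: a five-membered tetrazole made of N3, N2, N1, N8 and C7, fused to the six-membered ring through the shared atoms N3 and C7. The right-hand side has one bond that the left-hand side lacks: N3-N2, the new bond that closes the ring. As drawn, no bond is gone. C7-N8, a single bond on the left, gains double-bond character on the right, while N8-N1, a double bond on the left, loses double-bond character.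

The one group that changes stands on the ring carbon bonded to N3. In the 4-pyridyl member it is a six-membered ring with its nitrogen opposite the point of attachment. In the 3-furyl member it is a five-membered ring with one oxygen, attached through a carbon one atom removed from that oxygen. On both sides of each reaction, the group sits on this same carbon, next to N3.

Reactants and products keep the structures optimised at B3LYP-D3(BJ)/def2-SVP, at whichever level their energy is computed; a difference of 1.0 kcal/mol or less is too close to call; above that, the lower reaction energy is the more negative or less positive one; the four reaction energies are electronic energies, computed for the gas phase; right-hand side less left-hand side, taken between the reactant and the product, each at its lowest located minimum: that is either member's reaction energy.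

The 4-pyridyl member's reaction energy at B3LYP/def2-SVP amounts to 5.1 kcal/mol, the 3-furyl member's to 1.4 kcal/mol: the 3-furyl member is lower in reaction energy by 3.7 kcal/mol.

The reaction energies at B3LYP-D3(BJ)/def2-SVP are 3.9 kcal/mol (the 4-pyridyl member) and 0.0 kcal/mol (the 3-furyl member); the 3-furyl member's reaction energy is the lower of the two, by 3.9 kcal/mol.

Run the 3-furyl member's reaction forwards and the 4-pyridyl member's backwards, on paper: the energy of that exchange is the 3-furyl member's reaction energy less the 4-pyridyl member's.

The 4-pyridyl member's reaction energy shifts by -1.2 kcal/mol between B3LYP/def2-SVP and B3LYP-D3(BJ)/def2-SVP; the 3-furyl member's shifts by -1.4 kcal/mol; with its sign, the difference is -3.7 kcal/mol before and -3.9 kcal/mol after the change, 0.2 kcal/mol apart.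

For 447 counted pairs from 391 reactions of the class, this change of level shifts a reaction energy by 0.7 kcal/mol and the difference within a pair by 0.1 kcal/mol, median sizes; in eight pairs out of ten the difference changes by at most 0.1 kcal/mol; for the 166 pairs that can be ranked at B3LYP/def2-SVP, the ranking at B3LYP-D3(BJ)/def2-SVP is the same in 159, reversed in none and too close to call in 7; this pair is one of the pairs counted for the class.

If a pair is a new one of this class, the difference at B3LYP/def2-SVP serves as the estimate at B3LYP-D3(BJ)/def2-SVP, to within 0.1 kcal/mol eight times out of ten; in 159 of the 166 ranked pairs the lower member stays the same; single reaction energies are shifted at least twice as much, 0.7 kcal/mol against 0.1 kcal/mol in the median; the 0.1 kcal/mol reflects how the differences scatter, not how accurate either level is.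

This pair's own difference changes by 0.2 kcal/mol between the two settings, outside the rule's 0.1 kcal/mol; at B3LYP/def2-SVP as at B3LYP-D3(BJ)/def2-SVP, the lower reaction energy belongs to the 3-furyl member.

How often such an estimate holds was counted on some computed cases of the class; for further cases it may hold less often.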